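Start with the groups in `FC(F)[C:2]1=[CH:9]CCCC1.C[C:3](=[O:8])[O:10][OH:4]>>FC(F)[C@:2]12CCCC[C@H:9]1[O:4]2.C[C:3]([OH:8])=[O:10]`. C2 carries a difluoromethyl group and a ring methylene, while C9, its partner across the double bond, carries one hydrogen and another ring methylene. The double bond lies in a six-membered ring. On the other molecule, O4 is the end oxygen, bonded to O10 and H4. O10 sits on C3, which also holds O8 as a carbonyl oxygen and a methyl group.

As drawn, from left to right, this step is an epoxidation of an alkene by a peracid (the Prilezhaev reaction).

The drawing says what has to change. C2-O4 and C9-O4 form, O4-O10 and O4-H4 break, and H4-O8 forms. C2-C9 drops to a single bond, C3-O8 drops to a single bond, and O10-C3 rises to a double bond.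

As a synthetic chemist, I read every quoted barrier with its level attached. The saddle point and the minima on both sides were optimised at B3LYP-D3(BJ)/def2-SVP, and each other level here is a single point on those structures. How high is the saddle point above the starting molecules? What does each level make of it?

The setting, unless another is named: electronic energy, B3LYP-D3(BJ)/def2-SVP, the gas phase, with a barrier measured from the separated molecules. The geometry's own level gives a barrier of 10.0 kcal/mol at B3LYP-D3(BJ)/def2-SVP in the gas phase, in electronic energy, above the separated molecules. The first single point comes to a barrier of 8.9 kcal/mol at B3LYP-D3(BJ)/6-31G(d)//B3LYP-D3(BJ)/def2-SVP in the gas phase, in electronic energy, above the separated molecules. The second brings a barrier of 23.6 kcal/mol at M06-2X/6-31G(d)//B3LYP-D3(BJ)/def2-SVP in the gas phase, in electronic energy, above the separated molecules. The third yields a barrier of 20.3 kcal/mol at ωB97X-D/def2-SVP//B3LYP-D3(BJ)/def2-SVP in the gas phase, in electronic energy, above the separated molecules.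

Now the far side of the step, with `FC(F)[C@]12CCCC[C@H]1O2` and `CC(=O)O` as separate molecules. The geometry's own level has a reaction energy of -49.7 kcal/mol at B3LYP-D3(BJ)/def2-SVP in the gas phase, in electronic energy, between the separate, relaxed molecules of the two sides. The first single point comes to a reaction energy of -47.7 kcal/mol at B3LYP-D3(BJ)/6-31G(d)//B3LYP-D3(BJ)/def2-SVP in the gas phase, in electronic energy, between the separate, relaxed molecules of the two sides. The second brings a reaction energy of -55.7 kcal/mol at M06-2X/6-31G(d)//B3LYP-D3(BJ)/def2-SVP in the gas phase, in electronic energy, between the separate, relaxed molecules of the two sides. The third yields a reaction energy of -55.5 kcal/mol at ωB97X-D/def2-SVP//B3LYP-D3(BJ)/def2-SVP in the gas phase, in electronic energy, between the separate, relaxed molecules of the two sides.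

Next, set each single-point barrier beside the barrier from the geometry's own level, in the same order. With B3LYP-D3(BJ)/def2-SVP as the reference, B3LYP-D3(BJ)/6-31G(d)//B3LYP-D3(BJ)/def2-SVP gives a barrier, counted from the separated molecules, that is 1.1 kcal/mol lower, in electronic energy in the gas phase. For the second single point, with B3LYP-D3(BJ)/def2-SVP as the reference, M06-2X/6-31G(d)//B3LYP-D3(BJ)/def2-SVP gives a barrier, counted from the separated molecules, that is 13.6 kcal/mol higher, in electronic energy in the gas phase. For the third, with B3LYP-D3(BJ)/def2-SVP as the reference, ωB97X-D/def2-SVP//B3LYP-D3(BJ)/def2-SVP gives a barrier, counted from the separated molecules, that is 10.3 kcal/mol higher, in electronic energy in the gas phase.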